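A: Look at the methyl member as drawn, `C=[C:8]([CH:5]=O)[CH2:7][NH:3]C`. C8 carries three things: a terminal methylene group, the aldehyde carbon C5, and the methylene carbon C7, which is bonded to N3. In the hydrogen member, `C=[C:8]([CH:5]=O)[CH2:7][NH2:3]`, N3 bears a hydrogen where the other has a methyl group. Nothing else is changed.

B: Where does the varied group sit relative to the reacting atoms?

A: Directly on one. The whole step is `C=[C:8]([CH:5]=O)[CH2:7][NH:3]C>>C=[C:8]=[CH2:7].C[NH:3][CH:5]=O`. N3-C5 forms, C8-C5 breaks and C7-N3 breaks, and the four atoms N3, C5, C8 and C7 make up the ring of the transition state. N3 takes part in two of the three changes.

B: What would one expect from the structures alone?

A: The forecaster pictured the nitrogen lone pair bonding to C5 at the saddle point, so that N3 should take on partial positive charge. It reasoned that a methyl group on nitrogen releases electrons and should make N3 the better nucleophile. The forecaster thought the methyl group would also stabilise the partly formed amide. The reactant was expected to profit little from it. The forecaster concluded that the methyl member should have the lower barrier, by a small but clear amount.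

B: Then give me the convention for the energies.

A: For everything that comes now, barriers are counted from the reactant as the data set optimised it on its own; unless something else is named they are given in electronic energy, in the gas phase, at B3LYP-D3/TZVP. The energies are the RGD1 data set's own, at B3LYP-D3/TZVP; the set assigned each saddle point to its reaction with a trained classifier and reports no path followed from any of them at a DFT level; bond orders and charges are ours, at B3LYP-D3(BJ)/def2-SVP on the data set's geometries.

B: And the two barriers?

A: On which member lies below: the blind forecast that the methyl member would have the lower barrier holds: the barrier in electronic energy at B3LYP-D3/TZVP in the gas phase (above the reactant as the data set optimised it on its own) for the hydrogen member, 70.0 kcal/mol, is higher than that for the methyl member, 68.9 kcal/mol. The calculation gives the difference directly: the barrier in electronic energy at B3LYP-D3/TZVP in the gas phase (above the reactant as the data set optimised it on its own) of the methyl member lies 1.1 kcal/mol below that of the hydrogen member. On the size of the gap: the blind forecast of 2.0 kcal/mol for the gap by which the methyl member would lie below the other, both barriers taken in electronic energy at B3LYP-D3/TZVP in the gas phase (above the reactant as the data set optimised it on its own), came out 0.9 kcal/mol too large, which counts as a hit.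

B: Now the two saddle points. What do they share?

A: A word on terms: by bond order is meant the Wiberg bond order in the IAO basis, at B3LYP-D3(BJ)/def2-SVP on the data set's geometries. With that, the two members are about the same in the N3-C5 distance, the C7-N3 distance, the mean share of their change in bond order that the three forming and breaking bonds have made and the synchronicity, all at the transition state. On position, the transition state is central in both members.

B: The group stands on N3. What of its two bonds in the methyl member?

A: The calculation finds that at the transition state of the methyl member, N3-C5 and C7-N3 are about equally far along. Against the third bond, N3-C5 is further along than C8-C5 at the transition state of the methyl member, and C7-N3 is further along than C8-C5 at the transition state of the methyl member.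

B: And in the hydrogen member?

A: There at the transition state of the hydrogen member, N3-C5 is further along than C8-C5, and at the transition state of the hydrogen member, C7-N3 is further along than C8-C5.

B: What about the length of C8-C5, the bond without N3 in it?

A: The calculation gives a difference there: C8-C5 at the transition state of the hydrogen member, 1.72 Å, is shorter than that bond at the transition state of the methyl member, 1.77 Å.

B: And the product side, allene plus the amide?

A: For the two product sides the calculation says that the reaction energy in electronic energy at B3LYP-D3/TZVP in the gas phase (between the molecules of the two sides, each as the data set optimised it on its own) for the methyl member, 12.9 kcal/mol, is lower than that for the hydrogen member, 14.3 kcal/mol.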